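Study note, one unsaturated lactone. What the forecaster could see: the structures, the list of bonds that change, the level, the medium and what was being asked. What it could not see: any number from the calculation, so no energy, no distance and no bond order. The reaction it had in front of it: `CCC[C:5]1=[CH:7][C@@H:4](C)[O:8][C:3](=O)[CH2:1]1>>CCC[C:5](/[CH:7]=[CH:4]\C)=[CH2:1].O=[C:3]=[O:8]`. As drawn, from left to right, this step is a retro-hetero-Diels-Alder loss of carbon dioxide from a 3,6-dihydro-2-pyranone to a diene.

Reading the left side atom by atom, for my own later use. The reactant is a six-membered ring holding one oxygen. Starting at the methylene C1, the ring runs to the carbonyl carbon C3, on to the ring oxygen O8, on to C4, which carries a methyl group and is the one stereocentre, then to C7, which carries a single hydrogen, then to C5, which carries the propyl chain and closes back onto C1. C5 and C7 share the ring double bond. C3 also carries the carbonyl oxygen, which has no label. On the right side, C3 and O8 have left with that carbonyl oxygen as carbon dioxide. The four carbons C1, C5, C7 and C4 remain as an open diene, with the propyl chain still on C5 and the methyl group still on C4. Two bonds must break: C1-C3 and C4-O8. To reach the right side as drawn, C1-C5 rises to a double bond, C7-C4 rises to a double bond, O8-C3 rises to a double bond, and C5-C7 drops to a single bond. No hydrogen moves between the two sides.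

From this the forecaster reasoned toward a cyclic shift of six electrons, with C1-C3 and C4-O8 breaking in one event. The forecaster expected a hard climb, since the ester carbon would have to go linear while it was still partly bound. The propyl and methyl groups should help a little, and the entropy gain at a loose transition state should take a bit more off. The forecaster judged that these effects should trim the barrier only slightly. The forecaster reasoned that an oxygen bond like C4-O8 should stay shorter in absolute distance at the transition state. C1-C3 was expected to sit at the longer distance. The forecaster pictured both breaking bonds as partway gone at the saddle point, and it concluded that the transition state should lie in the middle of the path.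

Now the energies, and the convention behind them: barriers are counted from the reactant at its lowest located minimum; unless something else is named they are given in free energy (harmonic, 1 atm), in the gas phase, at ωB97M-V/def2-TZVP//B3LYP-D3(BJ)/def2-SVP. The calculation gives a barrier of 44.8 kcal/mol in free energy (harmonic, 1 atm) above the reactant at its lowest located minimum at ωB97M-V/def2-TZVP//B3LYP-D3(BJ)/def2-SVP in the gas phase. The blind forecast of 38.0 kcal/mol for the barrier in free energy (harmonic, 1 atm) above the reactant at its lowest located minimum at ωB97M-V/def2-TZVP//B3LYP-D3(BJ)/def2-SVP in the gas phase was 6.8 kcal/mol too low. Across the whole step there is a reaction energy in free energy (harmonic, 1 atm) between the separate, relaxed molecules of the two sides at ωB97M-V/def2-TZVP//B3LYP-D3(BJ)/def2-SVP in the gas phase that comes to -6.1 kcal/mol.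

Back to geometry, one breaking bond at a time. The path opens with C1-C3 measuring 1.52 Å at the reactant end of the path and reaches C1-C3 measuring 1.74 Å at the transition state. The forecast of 2.25 Å for C1-C3 was 0.51 Å too long. For the carbon-oxygen bond, the optimised structures have C4-O8 measuring 1.44 Å at the reactant end of the path and then C4-O8 measuring 2.28 Å at the transition state. The forecast of 2.05 Å for C4-O8 was 0.23 Å too short.

Distances alone leave open how much of each bond is still there. The bond orders are of Wiberg's kind, in the IAO basis and the charges are IAO charges, at B3LYP-D3(BJ)/def2-SVP. The bond order of C4-O8 at the transition state, 0.22, is smaller than that of C1-C3, 0.65. Around the rest of the ring the calculation has C1-C5 with a bond order of 1.24 at the transition state, C7-C4 with a bond order of 1.47 and O8-C3 with a bond order of 1.52. Next to them comes C5-C7 with a bond order of 1.40. Along the path the ring oxygen shows O8 with a charge of -0.34 e at the reactant end of the path and then O8 with a charge of -0.47 e at the transition state. On the methyl-bearing carbon the path has C4 with a charge of 0.10 e at the reactant end of the path and then C4 with a charge of 0.07 e at the transition state.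

How far have the breaking bonds come? C1-C3 has covered 33% of the way to its product bond order, and C4-O8 has covered 75% of the way to its product bond order. As for the sequence, along the path C4-O8 changes before C1-C3, and along the path the bonds change in one stage. The two breaking bonds come with a synchronicity of 0.61 at the transition state. The two breaking bonds have made 54% of their change in bond order on average at the transition state. The blind forecast that the transition state would be central holds: this is a central transition state.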